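On seeing `C[CH3:2].[H]/[N:5]=[C:9](C)\[C:1](C)=[N:4]\[H]>>C[C:9]1([CH2:2]C)[NH:5][C:1]1(C)[NH2:4]`, the forecaster thought that nothing in this step was activated. Partner A is `C[CH3:2]`, which bears C2 and H2, and partner B is `[H]/[N:5]=[C:9](C)\[C:1](C)=[N:4]\[H]`, which bears C1, N4, N5 and C9. In the product C1, C9 and N5 make a three-membered ring, closed by the new bond C1-N5. The new bonds C9-C2 and N4-H2 complete the change, and C2-H2 breaks.

The forecaster reasoned that the carbon-hydrogen bond of partner A was strong, nonpolar and poorly polarizable. It reasoned that C2 had no neighbour to stabilise a developing charge. C9 was thought to be a modest electrophile. Closing the three-membered ring should cost energy rather than pay for the step. C2-H2 would need to be almost entirely cleaved before the new bonds could compensate. The forecaster concluded that the barrier should be of the kind seen for thermal insertions of saturated alkanes into unactivated multiple bonds. The transition state should then be late, with C2-H2 markedly stretched and C9-C2 still long but clearly forming.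

A sceptic wants each of these claims weighed by its own number, and the questions come in a fixed sequence: the cost of deforming the partners, the height of the barrier, the stretch of the bonds, the position of the saddle point. Every figure needs its convention. What follows is electronic energy at ωB97M-V/def2-TZVP on geometries from B3LYP-D3(BJ)/def2-SVP in the gas phase wherever nothing else is named, with each barrier counted from the complex of the two partners.

Does the deformation cost fall evenly on the two molecules? The electronic distortion energy of partner B at B3LYP-D3(BJ)/def2-SVP in the gas phase, 27.3 kcal/mol, is smaller than that of partner A, 69.8 kcal/mol. And what comes back once the distorted partners interact? The 69.8 kcal/mol of electronic energy to distort partner A, the 27.3 kcal/mol of electronic energy to distort partner B and the electronic interaction energy of -28.7 kcal/mol between them add up to the barrier of 68.4 kcal/mol in electronic energy above the separated molecules at B3LYP-D3(BJ)/def2-SVP in the gas phase. In the calculation the height itself comes out as a barrier of 76.6 kcal/mol in electronic energy above the complex of the two partners at ωB97M-V/def2-TZVP//B3LYP-D3(BJ)/def2-SVP in the gas phase. The blind forecast of 66.0 kcal/mol for the barrier in electronic energy above the complex of the two partners at ωB97M-V/def2-TZVP//B3LYP-D3(BJ)/def2-SVP in the gas phase lies 10.6 kcal/mol under the calculated value.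

How stretched are the bonds at the saddle point? The product end fixes the scale for the new carbon-carbon bond, with a C9-C2 distance of 1.53 Å at the product end of the path, and the optimised structure has a C9-C2 distance of 2.22 Å at the transition state. The forecast of 2.05 Å for C9-C2 is 0.17 Å shorter than the calculated value. The breaking bond starts from a C2-H2 distance of 1.10 Å at the reactant end of the path and reaches a C2-H2 distance of 1.64 Å at the transition state. The forecast of 1.48 Å for C2-H2 is 0.16 Å shorter than the calculated value.

Lengths alone give no common measure across different bonds, and such a measure needs a definition: the bond orders are of Wiberg's kind, in the IAO basis and the charges are IAO charges, at B3LYP-D3(BJ)/def2-SVP. In the hydrogen transfer the calculation finds a C2-H2 bond order of 0.20 at the transition state and an N4-H2 bond order of 0.66. Between the heavy atoms stand a C9-C2 bond order of 0.40 and a C1-N5 bond order of 0.17. What do these values mean as progress? C2-H2 has covered 79% of the way to its product bond order, and N4-H2 has covered 71% of the way to its product bond order. C9-C2 has covered 40% of the way to its product bond order, and C1-N5 has covered 15% of the way to its product bond order.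

The motion across the saddle point needs a look as well. The optimised structure has a single imaginary frequency of 893i cm-1, and C2-H2 makes up 70% of the stretching of the four forming and breaking bonds in the imaginary mode. Along the path C2-H2 and N4-H2 change together, and along the path C1-N5 lags behind C9-C2. The path has a single stage.

Where, then, does the saddle point stand on the path? On average the four forming and breaking bonds stand at 51% of their change in bond order at the transition state. The blind forecast that the transition state would be late does not hold: the saddle point is central.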